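In `CC[C:8]#[N+:1][S-:7].FC(F)(F)[C:6]#[CH:4]>>CC[c:8]1[n:1][s:7][cH:4][c:6]1C(F)(F)F` two bonds have to be made, C8-C6 and S7-C4, and none is broken. As drawn, from left to right, this step is a 1,3-dipolar cycloaddition of a nitrile sulfide to an alkyne. The nitrile sulfide `CC[C:8]#[N+:1][S-:7]` has an ethyl group on C8, and C8 is joined by a triple bond to N1, which bears a formal positive charge. N1 is joined by a single bond to S7, a terminal sulfur with a formal negative charge. The alkyne `[CH:4]#[C:6]C(F)(F)F` is neutral and terminal: its triple bond C6-C4 has a trifluoromethyl group on C6 and a hydrogen on C4. The product side holds one neutral molecule, `CC[c:8]1[n:1][s:7][cH:4][c:6]1C(F)(F)F`, with a five-membered ring of C8, N1, S7, C4 and C6 and no formal charges. The new bond C8-C6 links the carbon bearing the ethyl group to the carbon bearing the trifluoromethyl group, and these two substituents stand on neighbouring ring atoms. The new bond S7-C4 links the sulfur to the alkyne carbon bearing the hydrogen. C8-N1 and C6-C4, each triple in its reactant, are ring bonds in the product. Both levels are run on one set of geometries, from B3LYP-D3(BJ)/def2-SVP; each reaction energy is taken between the separate, relaxed molecules of the two sides; electronic energies in the gas phase are used throughout. At B3LYP/def2-SVP this step's reaction energy is -80.9 kcal/mol; at B3LYP-D3(BJ)/def2-SVP it is -88.3 kcal/mol: the reaction energy shifts by -7.4 kcal/mol. For this class (396 counted steps), the median shift is -8.8 kcal/mol, with eight of ten between -10.6 kcal/mol and -7.0 kcal/mol; among those counted, this step lies inside that span. On a further step of the class, the reaction energy at B3LYP-D3(BJ)/def2-SVP is estimated as the one at B3LYP/def2-SVP less 8.8 kcal/mol, with a margin of 1.8 kcal/mol, that span's farthest reach from its median; what the margin covers is the shift's spread among the counted steps, not the error of either level. Applied to this step, the rule turns -80.9 kcal/mol into -89.7 kcal/mol (less 8.8 kcal/mol); at B3LYP-D3(BJ)/def2-SVP the calculation gives -88.3 kcal/mol; the difference, 1.4 kcal/mol, is inside the margin.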